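Which bonds have to be made and broken in `FC(F)(F)[C:2]#[N+:7][O-:8].COC[C:1](C)=[S:6]>>COC[C@@:1]1(C)[O:8][N:7]=[C:2](C(F)(F)F)[S:6]1`, and what sits at the reacting atoms on each side? As drawn, from left to right, this step is a 1,3-dipolar cycloaddition of a nitrile oxide to a thiocarbonyl group. The bonds to be made are C2-S6, between the carbon of the nitrile oxide and the sulfur of the thiocarbonyl group, and O8-C1, between the oxygen of the nitrile oxide and the thiocarbonyl carbon. No bond has to be broken outright. The triple bond C2-N7 drops to a double bond, and the double bond S6-C1 drops to a single bond. The nitrile oxide is a chain of C2, N7 and O8, with a formal positive charge on N7, a formal negative charge on O8 and a trifluoromethyl group on C2. The other reactant is a thioketone, whose carbon C1 bears a methyl group and a methoxymethyl group. The product is one molecule with no formal charges, a ring of five atoms in the order C1, O8, N7, C2, S6. In it C1 carries four different partners, namely O8, S6, the methyl group and the methoxymethyl group, and it is drawn as a stereocentre of one configuration. The comparison is of electronic energies in the gas phase; the two levels differ in how the energy is computed, not in the structures: the geometries are those of B3LYP-D3(BJ)/def2-SVP; by reaction energy is meant the difference between the separate, relaxed molecules of the two sides. At B3LYP-D3(BJ)/def2-SVP this step's reaction energy is -45.7 kcal/mol; at B3LYP-D3(BJ)/def2-TZVP it is -42.9 kcal/mol: a shift of +2.8 kcal/mol. In this class, with 71 steps counted, the median shift is +2.3 kcal/mol, with eight of ten between +1.0 kcal/mol and +3.2 kcal/mol; this step, one of those counted, lies inside that span. With a further step of this class in hand, the class's rule gives that step's reaction energy at B3LYP-D3(BJ)/def2-TZVP as the one at B3LYP-D3(BJ)/def2-SVP plus 2.3 kcal/mol, give or take 1.3 kcal/mol, as far as that span reaches from the median; that margin is on the change of level alone. Worked on this step, -45.7 kcal/mol plus 2.3 kcal/mol makes -43.4 kcal/mol; at B3LYP-D3(BJ)/def2-TZVP the calculation gives -42.9 kcal/mol; the difference, 0.5 kcal/mol, is inside the margin. B3LYP-D3(BJ)/def2-TZVP puts this step's reaction energy too high: on the same geometries ωB97M-V/def2-TZVP gives -53.3 kcal/mol.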